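The forecaster thought first of a chain closing on itself: `FC(F)(F)c1cccc(/[N:6]=[CH:8]/[CH:3]=[N+:5]=[N-:9])c1>>FC(F)(F)c1cccc(-[n:6]2[n:9][n:5][cH:3][cH:8]2)c1`. Read from the drawing, N9 at the end of the diazo group bonds to the imine nitrogen N6, and the five atoms N6, C8, C3, N5 and N9 make a ring with the aryl group on N6. The new bond is N6-N9, and no bond is drawn as breaking. The trifluoromethyl group sits meta to the nitrogen on the aryl ring. The step drawn here, read from left to right, is a ring closure of an alpha-diazoimine to a 1,2,3-triazole.

The forecaster pictured a pericyclic closure, but mistook N9 for the nucleophilic end and N6 for the electrophilic end, when a diazo group's nucleophilic end is its carbon and the imine nitrogen is a lone-pair donor. It reasoned that the closure should come easily because the product ring would be aromatic. On that mistaken view of the polarity, the diazo group was also expected to be ready to hand its terminal nitrogen to an electron-poor partner. From the same premise, the forecaster argued that the trifluoromethyl group should make N6 a slightly better acceptor and so lower the barrier a little, though the meta position should weaken that effect. Against this, the forecaster expected a cost for turning the extended chain into the folded s-cis form. Some conjugation should also be lost as the diazo group bends, while the stabilization of the new ring should be felt already at the transition state. The forecaster judged that these costs and gains should add up to an easy step with a definite barrier figure.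

On the geometry, the forecaster reasoned that the forming bond should stay long at the transition state, well beyond the ring bond in the product, since charge flow should count for more than strong bond formation. The rest of the structure was expected to lie between open chain and ring, and the forecaster concluded that the transition state would be central.

For the energies that come next, unless something else is named, barriers are counted from the reactant at its lowest located minimum and given in enthalpy, in the gas phase, at ωB97M-V/def2-TZVP//B3LYP-D3(BJ)/def2-SVP. The path has a single stage, through a transition state with a single imaginary frequency of 161i cm-1. The climb to that point comes out as a barrier that comes to 9.2 kcal/mol in enthalpy above the reactant at its lowest located minimum at ωB97M-V/def2-TZVP//B3LYP-D3(BJ)/def2-SVP in the gas phase. The blind forecast of 15.0 kcal/mol for the barrier in enthalpy above the reactant at its lowest located minimum at ωB97M-V/def2-TZVP//B3LYP-D3(BJ)/def2-SVP in the gas phase proved 5.8 kcal/mol too high. Across the whole step, the calculation has a -20.3 kcal/mol reaction energy in enthalpy between the reactant and the product, each at its lowest located minimum at ωB97M-V/def2-TZVP//B3LYP-D3(BJ)/def2-SVP in the gas phase.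

Now the ring-closing contact itself. The optimised structure has an N6-N9 distance of 2.25 Å at the transition state. The forecast of 2.05 Å for N6-N9 proved 0.20 Å too short. In the finished ring the same pair of atoms sits at an N6-N9 distance of 1.36 Å at the product end of the path.

How far has the chain travelled at the top of the climb? Here bond orders are Wiberg bond orders in the IAO basis and charges are IAO charges, at B3LYP-D3(BJ)/def2-SVP. The computed structure has N6-N9 with a bond order of 0.32 at the transition state, C8-C3 with a bond order of 1.26 and N6-C8 with a bond order of 1.63. The diazo end of the chain has N5-N9 with a bond order of 2.23. N6-N9 has covered 22% of the way to its product bond order. The blind forecast that the transition state would be central does not hold: the saddle point is early.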